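Groups at the reacting atoms, straight from the drawing: `CC(=O)/[CH:7]=[N+:1](/C)[O-:9].C[C:6]#[C:3]Br>>CC(=O)[C@H:7]1[N:1](C)[O:9][C:3](Br)=[C:6]1C`. As drawn, from left to right, this step is a 1,3-dipolar cycloaddition of a nitrone to an alkyne. The nitrone is the left-hand molecule. Its carbon, C7, carries one hydrogen and an acetyl group, and that puts a ketone carbonyl directly next to a reacting atom. Its nitrogen, N1, carries a methyl group and the oxygen O9. N1 has the formal positive charge, O9 the formal negative one, and C7-N1 is drawn as a double bond, with the acetyl group and the methyl on N1 trans across it. The alkyne is the right-hand molecule, and its two ends differ: C6 carries a methyl group, C3 a bromine atom, and a triple bond joins them. Neither alkyne carbon has a hydrogen.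

Now the pairing. C7 of the nitrone meets the methyl-bearing C6, and O9 meets the bromine-bearing C3. Two bonds form: C7-C6 and O9-C3. C7-N1 drops to a single bond, and C6-C3 goes from triple to double. At the saddle point the reacting atoms form a ring of five atoms, and the acetyl carbonyl is s-trans to the reacting C7-N1 double bond. New in the product is a neutral five-membered ring whose one double bond is C6-C3. C3 now bears the bromine and O9, C6 bears its methyl group, and C7, with its hydrogen and acetyl group, is a stereocentre drawn in one configuration.

Both barriers are electronic energies in the gas phase, counted from the separated molecules, on geometries from B3LYP-D3(BJ)/def2-SVP. -9.3 kcal/mol: by so much this step's barrier moves from B3LYP/def2-SVP, 18.0 kcal/mol, to B3LYP-D3(BJ)/def2-SVP, 8.7 kcal/mol. Its class, 194 steps computed alike, has a median of -7.7 kcal/mol for that change, with eight of ten from -9.1 kcal/mol to -6.1 kcal/mol: this step lies under the lower end of that span. A next step of this class computed alike: its barrier at B3LYP/def2-SVP plus the class's median, give or take 1.6 kcal/mol, is what to expect at B3LYP-D3(BJ)/def2-SVP: it held in eight of ten or more of these steps. This step's own sum, 10.3 kcal/mol, misses its barrier at B3LYP-D3(BJ)/def2-SVP by 1.6 kcal/mol: within the allowance; that allowance is the span's longer side: a step can lie beyond the nearer end of the span and within the allowance; with nothing added the two barriers lie 9.3 kcal/mol apart; this step is one of the 194 steps counted.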